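The question: in the step `C[CH:3]=[N+:1]=[N-:9].CC(=O)C1=CC(=O)[CH:8]=[CH:5]C1=O>>CC(=O)C1=CC(=O)[C@H:8]2[N:9]=[N:1][C@@H:3](C)[C@H:5]2C1=O`, which bonds have to be made and broken, what sits at the reacting atoms, and how high is the barrier?

The step drawn here, read from left to right, is a 1,3-dipolar cycloaddition of a diazo compound to an alkene.

Two bonds have to be made: C3-C5 and N9-C8. Two bonds stay in place with a change of order: C3-N1 drops to a single bond, and C5-C8 drops to a single bond. Each of these atom pairs stays joined, and the drawn structures show no bond that breaks completely.

The diazo partner, `C[CH:3]=[N+:1]=[N-:9]`, is diazoethane. C3 carries a methyl group and one hydrogen and is double-bonded to N1. N1 bears the formal positive charge and is double-bonded to N9, the terminal nitrogen, which bears the formal negative charge.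

The alkene partner, `CC(=O)C1=CC(=O)[CH:8]=[CH:5]C1=O`, is a benzoquinone with an acetyl group: a six-membered ring that holds two ketone carbonyl groups and two carbon-carbon double bonds. One of these double bonds carries the acetyl group on one carbon and a hydrogen on the other. The second is C5-C8, where each carbon bears one hydrogen and is bonded to a ring carbonyl carbon. The two ends differ in what lies beyond that carbonyl: the carbonyl at C5 is attached to the ring carbon with the acetyl group, and the carbonyl at C8 is attached to the ring carbon with a hydrogen.

The product has a new five-membered ring of C3, N1, N9, C8 and C5, fused to the six-membered ring along C5-C8. The formal charges are gone, and the nitrogen-nitrogen link is drawn as a double bond on both sides of the reaction.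

Geometries from B3LYP-D3(BJ)/def2-SVP; on them electronic energies in the gas phase, barriers from the complex of the two partners. Counted from the separated molecules this step's barrier at B3LYP-D3(BJ)/def2-SVP is 1.0 kcal/mol: the two first bind to a complex 11.2 kcal/mol below them, and it is from that complex that the climb to the saddle point starts; so the barriers here count from it. The depth of the complex is no sharp number here: in a double-zeta basis close partners borrow each other's basis functions, and that lowers both the complex and the transition state by a few kcal/mol against the separated molecules. The barrier of this step: 12.2 kcal/mol at B3LYP-D3(BJ)/def2-SVP; 12.8 kcal/mol at ωB97M-V/def2-TZVP; the move, +0.6 kcal/mol. For that change the class's median is +2.0 kcal/mol over 674 steps computed alike; eight of ten lie between +1.0 kcal/mol and +3.0 kcal/mol; this step lies under the lower end of that span. What to allow for on a next step of this class computed alike: 1.0 kcal/mol around the barrier at B3LYP-D3(BJ)/def2-SVP with the class's median added, as in eight of ten or more of these steps. On this step itself 12.2 kcal/mol with the median added gives 14.2 kcal/mol, 1.4 kcal/mol from the 12.8 kcal/mol at ωB97M-V/def2-TZVP: outside that allowance; without the median added the miss is 0.6 kcal/mol; this step is one of the 674 steps counted.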